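The bonds to make and to break are both in this drawing: `C/[N:7]=[C:8](\C)[O:4][c:1]1ccccc1[N+](=O)[O-]>>C[N:7]([C:8](C)=[O:4])[c:1]1ccccc1[N+](=O)[O-]`. The step drawn here, read from left to right, is a Chapman rearrangement.

C1-N7 is the new bond, and C1-O4 breaks. O4-C8 rises to a double bond, and C8-N7 drops to a single bond. That is the bookkeeping of the step: four bonds change, all among the four atoms C1, O4, C8 and N7.

The starting material `C/[N:7]=[C:8](\C)[O:4][c:1]1ccccc1[N+](=O)[O-]` is an aryl imidate. N7 carries a methyl group and is double-bonded to C8. C8 carries a methyl group of its own and is singly bonded to O4, and O4 links C8 to C1 of the benzene ring. So an oxygen bridge joins the carbon-nitrogen double bond to the ring. The nitro group stands on the ring carbon next to C1, the ortho position. The other ring carbon next to C1 carries hydrogen, as do the remaining three ring carbons.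

The product `C[C:8](=[O:4])[N:7](C)[c:1]1ccccc1[N+](=O)[O-]` is a tertiary amide. The ring is now attached through C1 to N7, and N7 has three carbon neighbours: its methyl group, C8 and C1. O4 is bonded to C8 alone, as the oxygen of a carbonyl group, and C8 with its methyl group makes up an acetyl group on N7. The nitro group stands on the carbon next to C1, now ortho to the amide nitrogen.

Reading across the arrow, C8 stays bonded to both N7 and O4 on each side; what changes there is which of the two carries the double bond. C1 is the one ring carbon that changes partner: oxygen in the starting material, nitrogen in the product. Reactant and product hold the same atoms, so the ring has moved from O4 to N7 within one molecule. Both methyl groups and the nitro group stay where they are drawn.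

Energies are electronic, at B3LYP-D3(BJ)/def2-SVP in the gas phase, counted from the minimum at the reactant end of the path; how far a bond has come means the share made of its change in Wiberg bond order between the path's two ends. The barrier comes to 31.2 kcal/mol, the reaction energy to -17.7 kcal/mol. At the saddle point C1-N7 measures 1.76 Å (bond order 0.57) and C1-O4 measures 1.56 Å (bond order 0.73). At the saddle point the two forming and breaking bonds have come 42% of their way on the mean; its class, 111 steps computed alike, has a median of 46%, with eight of ten from 45% to 47%: this step lies under the lower end of that span. Up to a reaction energy of -18.7 kcal/mol, their median, these steps make up the more downhill half, with saddle points at a median of 46%; the other half at 46%: within a point of each other: in this class the two halves do not part; this step is of the less downhill half. Beside two other classes computed alike, from the most downhill on, each with its median reaction energy and the median of how far the bonds have come at its saddle points: 206 steps of the kind a loss of carbon dioxide from a dioxazolone to an isocyanate (the Lossen type): -46.1 kcal/mol, 45%; this step's own class, 111 steps: -18.7 kcal/mol, 46%; 30 steps of the kind a four-centre elimination of a hydrogen halide: +14.2 kcal/mol, 50%. On a next step of this step's class allow for one point to either side of the class's median: eight of ten or more of its steps lie within that.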